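The question is which bonds change in `CN(C)C(=O)C(C)(C)[C:3]#[CH:2].C[S:6][OH:8]>>CN(C)C(=O)C(C)(C)[C:3](=[CH2:2])[S@@:6](C)=[O:8]` and what stands at the reacting atoms. C2-H8 and C3-S6 have to be made, and O8-H8 has to be broken. As drawn, from left to right, this step is a syn addition of a sulfenic acid to an alkyne over five centres, giving the vinyl sulfoxide. The alkyne `[CH:2]#[C:3]C(C)(C)C(=O)N(C)C` is terminal: C2 carries one hydrogen and is joined to C3 by a triple bond. C3 carries a carbon with two methyl groups, and that carbon also bears the carbonyl of a dimethylamide group. The sulfenic acid `C[S:6][OH:8]` has a methyl group on S6, S6 is bonded to O8, and O8 carries H8. H8 passes from O8 to C2. In the product `[CH2:2]=[C:3]([S@@:6](C)=[O:8])C(C)(C)C(=O)N(C)C`, C2 is a methylene end that holds its own hydrogen and the former H8. C2-C3, drawn triple in the alkyne, is drawn double in the product. C3 holds S6 and the carbon with the two methyl groups. S6 is bonded to its methyl group, C3 and O8, and the drawing gives it a defined configuration. The sulfur-oxygen bond, drawn single in the sulfenic acid, is drawn double in the product, where O8 carries no hydrogen. The zero of every barrier is the separated molecules; the geometries are those optimised in the gas phase, and a solvent model enters by single-point energies on them; the barriers told here are electronic energies, all at B3LYP-D3(BJ)/def2-SVP. In the gas phase this step's barrier is 3.9 kcal/mol; in a conductor-like polarizable continuum model of acetonitrile it is 7.2 kcal/mol; the shift with the change of medium is +3.3 kcal/mol. Across the 338 steps counted in this class, the barrier shifts by a median of +3.0 kcal/mol, in eight of ten steps by +2.3 kcal/mol to +3.7 kcal/mol; this step belongs to those counted and lies within that span. For a further step that belongs to this class, the class's rule gives that step's barrier in the conductor-like model of acetonitrile as the one in the gas phase plus 3.0 kcal/mol; the margin on that is 0.7 kcal/mol (so far does the span reach from its median); the margin is on the shift alone, not on how true the continuum model is. Taking this step as the case, 3.9 kcal/mol plus 3.0 kcal/mol is 6.9 kcal/mol; the barrier computed in the conductor-like model of acetonitrile is 7.2 kcal/mol, and that leaves 0.3 kcal/mol, inside the margin; had nothing been added, 3.3 kcal/mol would lie between the two.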